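Read the drawing before believing anything said about it: `CC[C:4](=[O:3])/[CH:9]=[C:1](/C)[O:6][C:5](=O)c1cccnc1>>CC/[C:4]([O:3][C:5](=O)c1cccnc1)=[CH:9]/[C:1](C)=[O:6]`. On the left, an ethyl group and the carbonyl oxygen O3 sit on C4, and a methyl group and the oxygen O6 sit on C1. C9, with its one hydrogen, links C4 to C1. O6 bears the acyl carbon C5, which carries a doubly bonded oxygen and a pyridine ring. On the right, C5 sits on O3, the ethyl group is still on C4, and O6 is a ketone oxygen on C1. Which bonds must change? O3-C5 forms and O6-C5 breaks, while C4-C9 and C1-O6 each rise to a double bond, and O3-C4 and C9-C1 each drop to a single bond.

The step drawn here, read from left to right, is a 1,5-shift of an acyl group between the two oxygens of an enol ester of a 1,3-dicarbonyl compound.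

What should be believed from the drawing alone? The forecaster reasoned that O3 would attack C5 as a nucleophile, while O6 would leave as part of the forming ketone. It reasoned that the attack would come first; it expected O3-C5 to be substantially formed before O6-C5 had lengthened much. The forecaster concluded that one saddle point would carry the whole change in a single stage. The forecaster argued that reactant and product should lie close in energy, so the transition state should sit midway. The forecaster reasoned that C5 would have to turn tetrahedral and that conjugation would be partly interrupted, and it expected those costs to fix the height of the barrier.

Each of those claims now needs testing. Every figure from here on rests on a convention: energies are given in electronic energy at B3LYP-D3(BJ)/def2-SVP in the gas phase, unless something else is named, and a barrier is counted from the minimum at the reactant end of the path. For the bonds, the bond orders are of Wiberg's kind, in the IAO basis.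

At the opening, how far does O3 stand from C5, and how firm is O6-C5? At 2% of the stretch of the path in which the bonds change the electronic energy at B3LYP-D3(BJ)/def2-SVP in the gas phase is 4.1 kcal/mol above the minimum at the reactant end of the path, with O3-C5 at 2.35 Å (bond order 0.06), O6-C5 at 1.41 Å (0.91).

Where does the transition state lie, with C5 between O3 and O6? The transition state lies at 51% of the stretch of the path in which the bonds change. The blind forecast that the transition state would be central holds: judged by how far the bond changes have come at the transition state, 50% on average (under 40% early, over 60% late), the transition state is central; the per cent of the stretch says where it lies on the way, which is another measure.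

Do O3-C5 and O6-C5 really change one after the other? The blind forecast that O3-C5 would change before O6-C5 along the path does not hold: along the path O6-C5 and O3-C5 change together. O3-C5 is half changed at 51% of the stretch of the path in which the bonds change, and O6-C5 is half changed at 50% of that stretch. At the transition state, O6-C5 and O3-C5 are about equally far along. As to the shape of the path, the blind forecast that the path would run in one stage holds: along the path the bonds change in one stage.

How high is the crossing with C5 between O3 and O6? The calculation gives a barrier of 16.0 kcal/mol in electronic energy above the minimum at the reactant end of the path at ωB97M-V/def2-TZVP//B3LYP-D3(BJ)/def2-SVP in the gas phase. On the path's own terms the climb comes out as a barrier of 15.0 kcal/mol in electronic energy above the minimum at the reactant end of the path at B3LYP-D3(BJ)/def2-SVP in the gas phase. The blind forecast of 26.0 kcal/mol for the barrier in electronic energy above the minimum at the reactant end of the path at B3LYP-D3(BJ)/def2-SVP in the gas phase lies 11.0 kcal/mol over the calculated value.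

And on the far side of the crossing, what has become of O3-C5 and O6-C5? At 74% of the stretch of the path in which the bonds change the electronic energy at B3LYP-D3(BJ)/def2-SVP in the gas phase is 8.8 kcal/mol above the minimum at the reactant end of the path, with O3-C5 at 1.46 Å (bond order 0.82), O6-C5 at 2.06 Å (0.17).

The point at 74% of that stretch is not the path's end: its energy stands 8.3 kcal/mol above the minimum at the product end of the path. The step as a whole carries a reaction energy of 0.5 kcal/mol in electronic energy between the minima at the two ends of the path at B3LYP-D3(BJ)/def2-SVP in the gas phase.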